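`Fc1cc(F)cc([C:7]([C:1]2=[C:3]([CH3:6])CCC2)=[O:5])c1>>Fc1cc(F)cc(/[C:7](=[C:1]2\CCC[C:3]2=[CH2:6])[OH:5])c1`

`CC(C)[C:7]([C:1]1=[C:3]([CH3:6])CCC1)=[O:5]>>CC(C)/[C:7](=[C:1]1\CCC[C:3]1=[CH2:6])[OH:5]`

One class holds both reactions shown: taken from left to right as drawn, either one is a [1,5] sigmatropic shift of hydrogen from a methyl group, cis to the carbonyl group, to the oxygen of an enone or enal, giving a dienol.

One group is swapped between the two: the 3,5-difluorophenyl member carries a 3,5-difluorophenyl ring on C7, the isopropyl member an isopropyl group on C7.

Left-hand side of each reaction: a cyclopentene with C3-C1 as its ring double bond. C1 carries the carbonyl carbon C7, with O5 on it; C3 carries the methyl carbon C6, and H6 is one of that methyl group's three hydrogens.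

Right-hand side of each: a dienol. C6 is now a methylene end on C3, C7 is an enol carbon double-bonded to the ring atom C1, and O5 is a hydroxyl oxygen holding the former H6.

Bond changes, same for both members: O5-H6 forms and H6-C6 breaks, so H6 has swapped partners. C6-C3 rises to a double bond, and so does C1-C7. C3-C1 drops to a single bond, and so does C7-O5.

Location of the swapped group: on the left it sits on the carbonyl carbon C7, between O5 and C1 in the sense that C7 binds all three. On the right it sits on the same atom, now the enol carbon. On both sides, then, it is attached directly to an atom whose bonds change, and none of the group's own bonds changes.

Neither the kind of energy nor the medium changes: each number is an electronic reaction energy in the gas phase; structures are not part of the comparison: reactants and products are those optimised at B3LYP-D3(BJ)/def2-SVP for both levels; both reaction energies are defined alike: the difference between the reactant and the product, each at its lowest located minimum, with the left-hand side subtracted; which member has the lower, that is the more negative, reaction energy is said only for differences above 1.0 kcal/mol.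

Taken at B3LYP/def2-SVP, the reaction energy is 11.8 kcal/mol in the 3,5-difluorophenyl member's case and 13.6 kcal/mol in the isopropyl member's: a difference of 1.8 kcal/mol, and the 3,5-difluorophenyl member lies lower.

The 3,5-difluorophenyl member has a reaction energy of 11.9 kcal/mol at B3LYP-D3(BJ)/def2-SVP, the isopropyl member one of 13.4 kcal/mol: the 3,5-difluorophenyl member is lower in reaction energy by 1.5 kcal/mol.

The difference, the isopropyl member's reaction energy less the 3,5-difluorophenyl member's, is what a formal exchange would cost or give: the isopropyl member's reaction forwards together with the 3,5-difluorophenyl member's backwards.

From B3LYP/def2-SVP to B3LYP-D3(BJ)/def2-SVP, +0.1 kcal/mol is the shift of the 3,5-difluorophenyl member's reaction energy and -0.2 kcal/mol that of the isopropyl member's; with its sign, the difference is +1.8 kcal/mol before and +1.5 kcal/mol after the change, 0.3 kcal/mol apart.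

In this class, where 148 pairs of 120 reactions are counted, signs aside, the median is 0.3 kcal/mol for a reaction energy's shift and 0.3 kcal/mol for a difference's change, and 0.9 kcal/mol bounds the change in eight pairs out of ten; ranking is possible at B3LYP/def2-SVP for 95 pairs: at B3LYP-D3(BJ)/def2-SVP the ranking comes out the same in 77, opposite in none, too close to call in 18; this pair is one of the pairs counted for the class.

On a further pair from this class, the difference at B3LYP-D3(BJ)/def2-SVP can be put equal to the one at B3LYP/def2-SVP, a rule that is off by 0.9 kcal/mol or less eight times out of ten; of the 95 ranked pairs the ranking survives in 77; here the difference is no steadier than a single reaction energy, whose median shift is 0.3 kcal/mol against 0.3 kcal/mol; what is measured is the change of level, not the error of either level.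

The rule, applied to this pair, misses by 0.3 kcal/mol, within the 0.9 kcal/mol allowed; the 3,5-difluorophenyl member stays the lower member, at B3LYP/def2-SVP and at B3LYP-D3(BJ)/def2-SVP.

How often such an estimate holds was counted on some computed cases of the class; for further cases it may hold less often.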